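Start at the reactant end, where nothing has moved yet and the drawing is all there is: `C[Si](C)(C)C[C:7](=[CH2:5])[CH-:9][N+:3]#[C:6]C>>C[Si](C)(C)C[C:7]1=[CH:9][N:3]=[C:6](C)[CH2:5]1`. The step drawn here, read from left to right, is a 1,5-electrocyclisation of a C-vinyl nitrile ylide.

Reactant, read along its backbone. C5 is a terminal methylene carbon with two hydrogens, double-bonded to C7. C7 has no hydrogen; it carries C9 on one side and a trimethylsilylmethyl group on the other, meaning a methylene carbon bearing a silicon with three methyl groups. C9 is a carbon with one hydrogen and the formal negative charge. Next along is N3 with the formal positive charge, and N3 is triple-bonded to C6. Beyond N3, C6 carries a methyl group and nothing else. The reacting atoms run as an open chain of five: C5, C7, C9, N3, C6, with C5 and C6 as its two ends.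

Now what has to happen to reach the product. The two chain ends join: C6-C5 forms, and that is the one new bond in the step. Nothing breaks outright; every pair of neighbours along the chain stays bonded. The rest is a reshuffling of bond orders. C7-C5 drops to a single bond. C9-C7 rises to a double bond. Between N3 and C6 the drawing goes from three lines to two. The formal charges on C9 and N3 are gone in the product, which is drawn neutral throughout.

The product is a five-membered ring with one nitrogen in it. Going round it: C5, C7, C9, N3, C6, and back to C5. C5 is now a ring methylene between C7 and C6, still with its two hydrogens.

What the reacting atoms bear, as drawn: the methyl group stays on C6, the trimethylsilylmethyl group stays on C7, and the one hydrogen stays on C9. N3 carries no substituent beyond its two chain neighbours. The silicon is not a reacting atom; it stands one carbon away from C7. No hydrogen moves in this step.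

At B3LYP-D3(BJ)/def2-SVP in the gas phase: electronic energies, counted from the minimum at the reactant end of the path; a bond's progress is the share made of its change in Wiberg bond order between the path's two ends. The step has a barrier of 11.7 kcal/mol and a reaction energy of -42.1 kcal/mol. The saddle point in numbers: C6-C5 2.44 Å (bond order 0.31). At the saddle point the forming bond has come 24% of its way; its class, 66 steps computed alike, has a median of 25%, with eight of ten from 24% to 25%: this step lies at the lower edge of that span, within a point of its end. Cut in two at their median reaction energy, -42.9 kcal/mol, these steps stand so: the more downhill half has its saddle points at a median of 24%, the other half at 25%: within a point of each other: in this class the two halves do not part; this step is of the less downhill half. Taken class by class, 154 classes computed alike: the classes' saddle points lie at a median of 26% in the third with the most downhill median reaction energies (-108.0 kcal/mol to -35.0 kcal/mol), 39% in the middle third, 51% in the third at the uphill end (-10.0 kcal/mol to +38.3 kcal/mol); this step's class, at -42.9 kcal/mol, belongs to the first third; for related steps textbooks know this direction, the more downhill the earlier the saddle point, as the Hammond postulate. In this step's class the bonds have come within one point of the class's median in eight of ten or more of the steps: so much to allow for on a next step of the class. This step's reaction energy is better taken from ωB97M-V/def2-TZVP, which on the same geometries gives -50.5 kcal/mol. At ωB97M-V/def2-TZVP the median reaction energy for this step's class would be about -51 kcal/mol in place of -42.9 kcal/mol.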